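The bonds to be made and broken stand in the drawing: `C[C:9]#[N+:5][O-:4].C/[CH:6]=[N:3]/c1ccccc1>>C[C:9]1=[N:5][O:4][C@H:6](C)[N:3]1c1ccccc1`. As drawn, from left to right, this step is a 1,3-dipolar cycloaddition of a nitrile oxide to an imine. The nitrile oxide `C[C:9]#[N+:5][O-:4]` is a short chain of carbon, nitrogen and oxygen: C9 carries a methyl group and a triple bond to N5, N5 carries the formal plus charge, and O4 carries the formal minus charge. The imine `C/[CH:6]=[N:3]/c1ccccc1` has a double bond between C6 and N3; C6 holds a methyl group and a hydrogen, and N3 holds a phenyl group. Two bonds form: C9-N3 joins the nitrile carbon to the imine nitrogen, and O4-C6 joins the oxygen to the imine carbon. C9-N5 drops to a double bond, and N3-C6 drops to a single bond. The product `C[C:9]1=[N:5][O:4][C@H:6](C)[N:3]1c1ccccc1` carries no formal charges and has a five-membered ring, running C9, N5, O4, C6, N3. C6 is now a stereocentre with four different groups on it, drawn with one configuration, and N3 is a neutral ring nitrogen with three single bonds. Each barrier stands above the separated molecules; all barriers rest on electronic energies from B3LYP-D3(BJ)/def2-SVP; nothing was optimised in a solvent model: the gas-phase geometries are kept, and the energy in such a model is computed on them as they are. In the gas phase this step's barrier is 5.5 kcal/mol; in a conductor-like polarizable continuum model of acetonitrile it is 8.7 kcal/mol; that makes a shift of +3.2 kcal/mol. Across the 73 steps counted in this class, the same change of medium shifts the barrier by +2.2 kcal/mol in the median, and by +0.6 kcal/mol to +3.2 kcal/mol in eight of ten; this step belongs to those counted and lies at the upper edge of that span. Where a further step of this class comes in, the barrier in the conductor-like model of acetonitrile is estimated as the one in the gas phase plus 2.2 kcal/mol, plus or minus 1.6 kcal/mol (so far does the span reach from its median); the margin tells how well the one medium's barrier can stand in for the other's, nothing on the continuum model's accuracy; the margin of this class is larger than half of its median shift (1.6 kcal/mol against 2.2 kcal/mol): in eight of ten counted steps the barrier shifts the same way, by +0.6 kcal/mol at one end and +3.2 kcal/mol at the other. With this step's own numbers the rule reads 5.5 kcal/mol plus 2.2 kcal/mol, or 7.7 kcal/mol; the barrier computed in the conductor-like model of acetonitrile is 8.7 kcal/mol; the gap, 1.0 kcal/mol, lies inside the margin; without the 2.2 kcal/mol of the rule the gap is 3.2 kcal/mol.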